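What sits on and next to the reacting atoms? The step as drawn is `CC(=O)[C:4]#[N+:9][O-:2].C[C:5]#[C:1]Br>>CC(=O)[c:4]1[n:9][o:2][c:1](Br)[c:5]1C`. As drawn, from left to right, this step is a 1,3-dipolar cycloaddition of a nitrile oxide to an alkyne.

Which atoms does the first molecule bring? The molecule `CC(=O)[C:4]#[N+:9][O-:2]` is a nitrile oxide, and its reacting atoms form the chain C4, N9, O2. C4 is joined to N9 by a triple bond. N9 carries a formal positive charge. O2 is joined to N9 by a single bond and carries a formal negative charge. An acetyl group sits on C4: its carbonyl carbon is bonded directly to C4, so a carbonyl group stands right next to this reacting carbon.

What does the second molecule bring? The molecule `C[C:5]#[C:1]Br` is an alkyne with two different ends and no formal charges. C5 and C1 are joined by a triple bond. C5 bears a methyl group, and C1 bears a bromine atom.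

Which atoms become bonded? Two bonds form. C4-C5 joins the carbon of the nitrile oxide to the methyl-bearing end of the alkyne. O2-C1 joins the oxygen of the nitrile oxide to the bromine-bearing end.

What becomes of the bonds already present? C4-N9, triple as drawn, drops to a double bond. C5-C1, triple as drawn, drops to a double bond. N9-O2 is drawn single on both sides of the arrow. The formal charges on N9 and O2 are absent from the drawn product.

What shape do the reacting atoms take, and what is new at the end? At the saddle point, C4, N9, O2, C1 and C5 form a ring of five atoms.

The product, `CC(=O)[c:4]1[n:9][o:2][c:1](Br)[c:5]1C`, is an isoxazole: a new five-membered ring in which C4 keeps the acetyl group, C5 the methyl group and C1 the bromine atom.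

Both barriers count from the separated molecules, at B3LYP-D3(BJ)/def2-SVP, with geometries and harmonic frequencies of that level, as ideal gases at 298.15 K and 1 atm each; in this class two molecules meet at the saddle point. Added here are the changes in zero-point energy and thermal enthalpy and the entropy term, which is minus the temperature times the change in entropy. The barrier goes from 11.3 kcal/mol in electronic energy to 23.2 kcal/mol in free energy: by +11.9 kcal/mol. Two molecules become one unit at the saddle point, so free motion turns into vibration: the entropy term alone comes to +11.6 kcal/mol. Over 118 counted reactions of the class: a median of +13.4 kcal/mol, +11.8 kcal/mol to +15.2 kcal/mol for four in five; here it lies inside that range. Among these reactions a correction of +13.4 kcal/mol brought the electronic barrier to the one in free energy, within a margin of 1.8 kcal/mol, in at least four cases in five. Here: 24.7 kcal/mol by the sum, 23.2 kcal/mol by the calculation: 1.5 kcal/mol apart, inside the margin.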